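Notes to self on one step, as drawn: `FC(F)[c:6]1[n:8][n:7][n:5](-c2ccccc2)[n:2]1>>FC(F)[C:6]#[N+:2][N-:5]c1ccccc1.[N:8]#[N:7]`.

The forecaster's first thought on seeing the structures was that splitting this ring would destroy its ring stabilisation. Before going on with that, here is what the drawing itself says. The reactant `FC(F)[c:6]1[n:8][n:7][n:5](-c2ccccc2)[n:2]1` is a five-membered ring running C6, N8, N7, N5, N2 and back to C6. C6 carries the difluoromethyl group and N5 carries the phenyl group. The products are `FC(F)[C:6]#[N+:2][N-:5]c1ccccc1` and `[N:8]#[N:7]`. So C6-N8 breaks and N5-N7 breaks, N7 and N8 leave as dinitrogen, and N2 stays between C6 and N5.

The step drawn here, read from left to right, is a loss of dinitrogen from a 2,5-disubstituted tetrazole to a nitrile imine.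

How high should the climb be, from the structures alone? The forecaster reasoned that the ring stabilisation would be lost on the way up. It reasoned that the triple bond of dinitrogen and the cumulated nitrile imine would be built only late, and that the barrier would have to pay for this gap. Then come the two groups. The forecaster thought the difluoromethyl group on C6 would nudge the barrier up a little, by disfavouring the carbenium-like character developing at C6. It expected the phenyl group on N5 to pull the barrier down somewhat, by conjugating with the forming anionic nitrogen. The forecaster concluded that these two effects would roughly cancel, and that the barrier would stay where the ring put it.

What about the two breaking bonds at the transition state? The forecaster mistook C6-N8 for the weaker of the two, which in a tetrazole is the nitrogen-nitrogen bond, and it expected C6-N8 to be the more stretched. The forecaster reasoned that N5-N7 would stretch less, since the N5 lone pair would already be shared with the phenyl ring and the tetrazole. Both bonds should be past their reactant values, with the fragments still clearly bonded. The forecaster concluded that the transition state would be central, roughly midway between ring and separated products.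

Now the calculation, energies first. Unless something else is named, an energy here is an electronic energy at ωB97M-V/def2-TZVP on geometries from B3LYP-D3(BJ)/def2-SVP in the gas phase, and a barrier is counted from the minimum at the reactant end of the path. Across the whole step the calculation has a reaction energy of 20.7 kcal/mol in electronic energy between the minima at the two ends of the path at ωB97M-V/def2-TZVP//B3LYP-D3(BJ)/def2-SVP in the gas phase. A quick check with continuum solvent comes next, one weakly polar case and one strongly polar case. Going from the gas phase to the SMD (solvation model based on density) continuum model of toluene at B3LYP-D3(BJ)/def2-SVP, in electronic energy, raises the barrier, counted from the reactant at its lowest located minimum, by 1.9 kcal/mol. Going from the gas phase to the SMD (solvation model based on density) continuum model of acetonitrile at B3LYP-D3(BJ)/def2-SVP, in electronic energy, raises the barrier, counted from the reactant at its lowest located minimum, by 3.0 kcal/mol. Now the barrier itself, method by method. On the geometries optimised at B3LYP-D3(BJ)/def2-SVP, the saddle point's and those of the minima on both sides, the barrier in electronic energy above the minimum at the reactant end of the path in the gas phase comes to 40.3 kcal/mol at B3LYP-D3(BJ)/def2-SVP, 40.1 kcal/mol at B3LYP-D3(BJ)/6-31G(d), 50.4 kcal/mol at M06-2X/6-31G(d), 47.9 kcal/mol at M06-2X/def2-TZVP and 48.9 kcal/mol at ωB97M-V/def2-TZVP. The blind forecast of 40.0 kcal/mol for the barrier in electronic energy above the minimum at the reactant end of the path at ωB97M-V/def2-TZVP//B3LYP-D3(BJ)/def2-SVP in the gas phase lies 8.9 kcal/mol under the calculated value.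

On to the geometry. The saddle point carries a single imaginary frequency of 432i cm-1. Take the carbon-nitrogen bond of the ring. The optimised structures have C6-N8 measuring 1.35 Å at the reactant end of the path and C6-N8 measuring 1.77 Å at the transition state. The forecast of 2.05 Å for C6-N8 is 0.28 Å longer than the calculated value. The nitrogen-nitrogen bond is the other one to check. Here the structures have N5-N7 measuring 1.33 Å at the reactant end of the path and N5-N7 measuring 2.30 Å at the transition state. The forecast of 1.85 Å for N5-N7 is 0.45 Å shorter than the calculated value.

Lengths alone leave the bonding open, so bond orders and charges are the next thing to look at. For the bonding, charges are IAO charges and bond orders are Wiberg bond orders in the IAO basis, at B3LYP-D3(BJ)/def2-SVP. The two breaking bonds come out as C6-N8 with a bond order of 0.53 at the transition state and N5-N7 with a bond order of 0.25. Beside them stand C6-N2 with a bond order of 1.81 and N7-N8 with a bond order of 2.57. On the atoms, the nitrogen carrying the phenyl group has N5 with a charge of 0.17 e at the reactant end of the path and N5 with a charge of -0.16 e at the transition state. The ring carbon has C6 with a charge of 0.14 e at the reactant end of the path and C6 with a charge of 0.03 e at the transition state. By these charges, the forecaster's guess that carbenium-like character would develop at C6 does not hold: C6 becomes less positive.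

What does the motion over the saddle look like? Of the stretching of the two breaking bonds in the imaginary mode, C6-N8 makes up 92%. As for the shape of the path, the path runs in two stages through a single transition state, with no minimum between them. Along the path N5-N7 changes before C6-N8.

Last question: where on the path does the transition state stand? C6-N8 stands at 61% of its change in bond order at the transition state, and N5-N7 stands at 81% of its change in bond order. The two breaking bonds have made 71% of their change in bond order on average, with a synchronicity of 0.86 at the transition state. The blind forecast that the transition state would be central does not hold: the transition state is late.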